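The question is how high the barrier of the step `CC(=O)N(C)[C:5]1=[C:7](C#N)[C@H:1]2O[C@@H:2]1[CH:8]=[CH:3]2>>CC(=O)N(C)[C:5]#[C:7]C#N.o1[cH:1][cH:3][cH:8][cH:2]1` stands, and which kind of energy, level and medium that height belongs to.

C5 carries an amide nitrogen, which bears a methyl and an acetyl group, and C7 carries the cyano group. C5 and C7 are joined by a double bond. C7 is bonded to the bridgehead C1, and C5 to the bridgehead C2. The two bridgeheads share the ring oxygen, and on the other side they are linked through the double bond C3-C8. Two bonds break, C1-C7 and C2-C5, and the right side of the reaction shows C5 and C7 triply bonded in an alkyne beside a furan ring. As drawn, from left to right, this step is a retro-Diels-Alder loss of an alkyne from a 7-oxanorbornadiene to a furan.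

The forecaster reasoned that the amide nitrogen and the cyano group would form a push-pull pair on the alkyne. It argued that this pair would stabilise the products and that the new furan ring would help as well. The forecaster expected the barrier to be eased somewhat because the saddle point should already carry triple-bond character along C5-C7. The forecaster argued that trading two single bonds for two extra pi bonds would cost energy. The forecaster concluded that the step should stay endothermic in electronic energy.

The height of the saddle point is the first thing to settle. Unless something else is named, barriers are counted from the reactant at its lowest located minimum and given in electronic energy, in the gas phase, at ωB97M-V/def2-TZVP//B3LYP-D3(BJ)/def2-SVP. The calculation finds a 42.8 kcal/mol barrier in electronic energy above the reactant at its lowest located minimum at ωB97M-V/def2-TZVP//B3LYP-D3(BJ)/def2-SVP in the gas phase. The blind forecast of 28.0 kcal/mol for the barrier in electronic energy above the reactant at its lowest located minimum at ωB97M-V/def2-TZVP//B3LYP-D3(BJ)/def2-SVP in the gas phase was 14.8 kcal/mol too low.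

The kind of energy comes next. Zero-point energy brings a 40.5 kcal/mol barrier in electronic energy with zero-point energy above the reactant at its lowest located minimum at ωB97M-V/def2-TZVP//B3LYP-D3(BJ)/def2-SVP in the gas phase. For enthalpy, the same saddle point has a 41.0 kcal/mol barrier in enthalpy above the reactant at its lowest located minimum at ωB97M-V/def2-TZVP//B3LYP-D3(BJ)/def2-SVP in the gas phase. The free energy of activation is the difference in Gibbs free energy between the transition state and the reactant, the quantity that enters a rate. The harmonic treatment gives a 39.4 kcal/mol barrier in free energy (harmonic, 1 atm) above the reactant at its lowest located minimum at ωB97M-V/def2-TZVP//B3LYP-D3(BJ)/def2-SVP in the gas phase. Handling the low modes after Grimme gives a 39.8 kcal/mol barrier in free energy (low modes after Grimme, 1 atm) above the reactant at its lowest located minimum at ωB97M-V/def2-TZVP//B3LYP-D3(BJ)/def2-SVP in the gas phase. The other standard state brings a 39.4 kcal/mol barrier in free energy (harmonic, 1 M) above the reactant at its lowest located minimum at ωB97M-V/def2-TZVP//B3LYP-D3(BJ)/def2-SVP in the gas phase and a 39.8 kcal/mol barrier in free energy (low modes after Grimme, 1 M) above the reactant at its lowest located minimum at ωB97M-V/def2-TZVP//B3LYP-D3(BJ)/def2-SVP in the gas phase.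

The level of theory is the next thing to vary. Keeping the structures of the saddle point and of the minima on both sides as B3LYP-D3(BJ)/def2-SVP gave them, the barrier in electronic energy above the reactant at its lowest located minimum in the gas phase is 35.1 kcal/mol at B3LYP-D3(BJ)/def2-SVP, 36.4 kcal/mol at B3LYP-D3(BJ)/6-31G(d), 40.0 kcal/mol at PBE0-D3(BJ)/def2-TZVP and 42.8 kcal/mol at ωB97M-V/def2-TZVP. Turning to offsets, with B3LYP-D3(BJ)/def2-SVP as the reference, B3LYP-D3(BJ)/6-31G(d)//B3LYP-D3(BJ)/def2-SVP gives a barrier, counted from the reactant at its lowest located minimum, that is 1.3 kcal/mol higher, in electronic energy in the gas phase. Likewise, with B3LYP-D3(BJ)/def2-SVP as the reference, PBE0-D3(BJ)/def2-TZVP//B3LYP-D3(BJ)/def2-SVP gives a barrier, counted from the reactant at its lowest located minimum, that is 4.9 kcal/mol higher, in electronic energy in the gas phase.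

Solvent comes last. For acetonitrile, at B3LYP-D3(BJ)/def2-SVP, in electronic energy, a conductor-like polarizable continuum model of acetonitrile in place of the gas phase moves the barrier, counted from the reactant at its lowest located minimum, by 0.5 kcal/mol: the two values count as about the same. Its second model follows: at B3LYP-D3(BJ)/def2-SVP, in electronic energy, the SMD (solvation model based on density) continuum model of acetonitrile in place of the gas phase moves the barrier, counted from the reactant at its lowest located minimum, by 0.2 kcal/mol: the two values count as about the same. For toluene, at B3LYP-D3(BJ)/def2-SVP, in electronic energy, a conductor-like polarizable continuum model of toluene in place of the gas phase moves the barrier, counted from the reactant at its lowest located minimum, by 0.2 kcal/mol: the two values count as about the same. Its second model follows as well: at B3LYP-D3(BJ)/def2-SVP, in electronic energy, the SMD (solvation model based on density) continuum model of toluene in place of the gas phase moves the barrier, counted from the reactant at its lowest located minimum, by 0.5 kcal/mol: the two values count as about the same.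

The path closes on a reaction energy that comes to 13.7 kcal/mol in electronic energy between the minima at the two ends of the path at ωB97M-V/def2-TZVP//B3LYP-D3(BJ)/def2-SVP in the gas phase. A second calculation gives a reaction energy that comes to 7.2 kcal/mol in electronic energy between the minima at the two ends of the path at B3LYP-D3(BJ)/def2-SVP in the gas phase. The separated products give a reaction energy that comes to 21.5 kcal/mol in electronic energy between the separate, relaxed molecules of the two sides at ωB97M-V/def2-TZVP//B3LYP-D3(BJ)/def2-SVP in the gas phase. The blind forecast of 8.0 kcal/mol for the reaction energy in electronic energy between the separate, relaxed molecules of the two sides at ωB97M-V/def2-TZVP//B3LYP-D3(BJ)/def2-SVP in the gas phase was 13.5 kcal/mol too low.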